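Which groups sit on or next to the reacting atoms as drawn? The reaction reads `C[C:3](=O)[N:8](C)/[C:2](C)=[N:6]/C(F)F>>C[C:3](=O)[N:6](C(F)F)/[C:2](C)=[N:8]/C`. As drawn, from left to right, this step is a 1,3-shift of an acyl group between the two nitrogens of an amidine.

What does the reactant hold at each reacting atom? It is an open chain. C2 is the amidine carbon: it bears a methyl group, a double bond to N6 and a single bond to N8. N6 bears a difluoromethyl group, whose carbon holds two fluorines and one hydrogen, and has C2 as its other neighbour. N8 has three neighbours: a methyl group, C2 and C3. C3 is the carbonyl carbon of an acetyl group, with a doubly bonded oxygen and a methyl group beside its bond to N8. The acetyl group therefore stands on the nitrogen that carries the methyl group, and the fluorines stand on the carbon attached to the other nitrogen.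

Which bonds change between the labelled atoms? C3-N6 forms. C3-N8 breaks. N8-C2 rises to a double bond. C2-N6 drops to a single bond. One bond forms, one breaks, and the two bonds to C2 exchange their orders.

What is new in the product? N6 now bears the acetyl group as well as its difluoromethyl group and C2, while N8 keeps its methyl group and is doubly bonded to C2. The product, like the reactant, is an open chain. The methyl group on C2 and the carbon-oxygen double bond at C3 stand on both sides of the reaction.

Electronic energies in the gas phase, barriers from the reactant at its lowest located minimum; both levels on geometries from B3LYP-D3(BJ)/def2-SVP. Between B3LYP-D3(BJ)/def2-SVP and B3LYP-D3(BJ)/def2-TZVP this step's barrier moves by -0.1 kcal/mol: from 28.9 kcal/mol to 28.8 kcal/mol. That move has a median of +0.2 kcal/mol in its class (30 steps computed alike) and runs from -0.4 kcal/mol to +0.9 kcal/mol in eight of ten: this step lies inside that span. A small median move, +0.2 kcal/mol: on a next step of this class computed alike allow for 0.7 kcal/mol around the barrier at B3LYP-D3(BJ)/def2-SVP with the median added: so near the sum came to the barrier at B3LYP-D3(BJ)/def2-TZVP in eight of ten or more of these steps. Held against this step: the sum, 29.1 kcal/mol, lies 0.3 kcal/mol from the barrier at B3LYP-D3(BJ)/def2-TZVP, 28.8 kcal/mol: inside the allowance.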